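What actually changes, atom by atom, when this open molecule closes to its ring?

Begin with the groups in the drawing: `COC(=O)C[C:4]([N-:7][N+:1]#[C:9]C)=[O:2]>>COC(=O)C[c:4]1[n:7][n:1][c:9](C)[o:2]1`. C9 carries a methyl group, and C4 carries a methylene group that links it to the carbonyl carbon of a methyl ester. No hydrogen stands on C9, N1, N7, C4 or O2.

As drawn, from left to right, this step is a ring closure of an N-acyl nitrile imine to a 1,3,4-oxadiazole.

The open molecule on the left has these five atoms in one chain, running C9, N1, N7, C4, O2. C9 is triply bonded to N1, which bears a positive formal charge. N7 bears a negative formal charge and is singly bonded to C4. C4 has a double bond to O2, and O2 at the end of the chain is bonded to C4 alone.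

The molecule on the right carries no formal charges. It holds a five-membered ring of one oxygen, two nitrogens and two carbons. The new bond is C9-O2, which joins the two ends of the chain. No bond is gone. Bonds along the chain change their order in the drawing: C9-N1 drops from a triple to a double bond, C4-O2 drops to a single bond, and N7-C4 rises to a double bond.

Reaction energies are differences between the reactant and the product, each at its lowest located minimum; the energies are electronic, in the gas phase; both levels are run on one set of geometries, from B3LYP-D3(BJ)/def2-SVP. For this step the calculation gives a reaction energy of -36.9 kcal/mol at M06-2X/def2-TZVP and of -40.2 kcal/mol at ωB97M-V/def2-TZVP; that is a shift of -3.3 kcal/mol. For this class (134 counted steps), the same change of level shifts the reaction energy by -3.3 kcal/mol in the median, by -3.6 kcal/mol to -3.1 kcal/mol in eight of ten; this step, one of those counted, lies inside that span. For a further step in this class, the estimate of the reaction energy at ωB97M-V/def2-TZVP is the value at M06-2X/def2-TZVP less 3.3 kcal/mol, usually to within 0.3 kcal/mol, as far as that span reaches from the median; the margin tells how well the one level can stand in for the other in this class, not how accurate either is. On this step -36.9 kcal/mol less 3.3 kcal/mol gives -40.2 kcal/mol, which is the value computed at ωB97M-V/def2-TZVP to the tenth.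

How often such an estimate holds was counted on some computed cases of the class; for further cases it may hold less often.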